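`C/[N:9]=[N+:5](\C)[N-:4]c1ccccc1.Br[C:3]#[CH:7]`

You ask: what changes in this ring closure when the phenyl group on N4 becomes a pentafluorophenyl group?

Let us begin with what the drawings show. The two reactants that vary are `C/[N:9]=[N+:5](\C)[N-:4]c1ccccc1` and `C/[N:9]=[N+:5](\C)[N-:4]c1c(F)c(F)c(F)c(F)c1F`, and both meet bromoacetylene, `[CH:7]#[C:3]Br`. Each of the two has a chain of three nitrogens. N9 at one end carries a methyl group, N5 in the middle carries a methyl group and the formal positive charge, and N4 at the other end carries the formal negative charge and the aryl group. In the alkyne, C3 bears the bromine and C7 bears the hydrogen. Two bonds form, N9-C7 and N4-C3, and a ring of five atoms closes. The group we vary therefore stands directly on an atom that receives a new bond, and nothing else differs between the members.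

Before any number, consider what one would expect from these structures. The forecaster reasoned that donation from the filled orbital of the nitrogen chain into the empty alkyne orbital would govern the step. It reasoned that anything draining electron density from N4 should slow the reaction. The five fluorines were expected to do exactly that. The phenyl group should leave N4 more nucleophilic. The forecaster expected the phenyl member to have the lower barrier. It also reasoned that the aryl group would act on only one end of the chain and that this would limit the gap.

The level is ωB97M-V/def2-TZVP//B3LYP-D3(BJ)/def2-SVP in the gas phase and the energies are given in electronic energy, unless something else is named; a barrier is counted from the separated molecules. The blind forecast that the phenyl member would have the lower barrier holds: the barrier in electronic energy above the separated molecules at ωB97M-V/def2-TZVP//B3LYP-D3(BJ)/def2-SVP in the gas phase for the pentafluorophenyl member, 18.7 kcal/mol, is higher than that for the phenyl member, 15.1 kcal/mol. On the size of the gap, the blind forecast of 2.5 kcal/mol for the gap by which the phenyl member would lie below the other, both barriers taken in electronic energy above the separated molecules at ωB97M-V/def2-TZVP//B3LYP-D3(BJ)/def2-SVP in the gas phase, came out 1.1 kcal/mol too small, which counts as a hit. For the swap on N4, the barrier in electronic energy above the separated molecules at ωB97M-V/def2-TZVP//B3LYP-D3(BJ)/def2-SVP in the gas phase of the pentafluorophenyl member lies 3.6 kcal/mol above that of the phenyl member.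

What do the two transition states look like? Charges are IAO charges and bond orders are Wiberg bond orders in the IAO basis, at B3LYP-D3(BJ)/def2-SVP. The transition state is early in both members. Several measures sit side by side: the two members are about the same in the mean share of their change in bond order that the two forming bonds have made, the charge on N4, the charge on C7 and the charge on C3, all at the transition state.

The aryl group stands on N4. The question now is how N4-C3 and N9-C7 share the work. At the transition state of the pentafluorophenyl member, N9-C7 is further along than N4-C3. How evenly do the two bonds form in each member? The synchronicity at the transition state of the phenyl member, 0.82, is larger than that at the transition state of the pentafluorophenyl member, 0.69. At the end of the chain away from the aryl group, the calculation places -0.21 e on N9 at the transition state of the phenyl member and -0.19 e on N9 at the transition state of the pentafluorophenyl member.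

The step ends at the rings `CN1C=C(Br)N(c2ccccc2)N1C` and `CN1C=C(Br)N(c2c(F)c(F)c(F)c(F)c2F)N1C`, and the reaction energy in electronic energy between the separate, relaxed molecules of the two sides at ωB97M-V/def2-TZVP//B3LYP-D3(BJ)/def2-SVP in the gas phase for the pentafluorophenyl member, -57.4 kcal/mol, is higher than that for the phenyl member, -61.1 kcal/mol. Finally, the barrier in electronic energy above the separated molecules at B3LYP-D3(BJ)/def2-SVP in the gas phase for the phenyl member, 11.0 kcal/mol, and that for the pentafluorophenyl member, 11.8 kcal/mol, are about the same.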